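Note to self, groups on or next to the reacting atoms, straight from the drawing: `Clc1ccccc1[C:7]#[N+:3][O-:2].COC(=O)[C:5]#[C:8]C(F)(F)F>>COC(=O)[c:5]1[o:2][n:3][c:7](-c2ccccc2Cl)[c:8]1C(F)(F)F`. The step drawn here, read from left to right, is a 1,3-dipolar cycloaddition of a nitrile oxide to an alkyne. The nitrile oxide `Clc1ccccc1[C:7]#[N+:3][O-:2]` has C7 triple-bonded to N3, and N3 singly bonded to O2. N3 carries the formal positive charge and O2 the formal negative charge. C7 bears one substituent, a benzene ring with chlorine on the ring carbon next to the one joined to C7. O2 has no partner beyond N3. The alkyne `COC(=O)[C:5]#[C:8]C(F)(F)F` is built around one carbon-carbon triple bond, C8-C5, with a different group on each end. C5 bears the methyl ester group, joined through its carbonyl carbon. C8 bears the trifluoromethyl group, with its three fluorines on the carbon joined to C8. Neither alkyne carbon has a hydrogen on it, and C7 has none either. Now the changes. The chain O2, N3, C7 has two ends, and the triple bond has two ends, and each end finds a partner. Two bonds form: C7-C8 and O2-C5. Read by groups, the carbon with the chlorinated ring joins the carbon with the trifluoromethyl group, and the oxygen joins the carbon with the ester. No bond breaks as drawn. C7-N3 and C8-C5, both triple bonds in the reactants, end up as bonds of the new ring. The product `COC(=O)[c:5]1[o:2][n:3][c:7](-c2ccccc2Cl)[c:8]1C(F)(F)F` has a new five-membered ring, read round as O2, N3, C7, C8, C5, and its drawing carries no formal charges. All three substituents stay on their carbons as ring substituents.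
On geometries from B3LYP-D3(BJ)/def2-SVP throughout: electronic energies in the gas phase, with barriers from the separated molecules. The barrier of this step: 4.9 kcal/mol at B3LYP-D3(BJ)/def2-SVP; 8.8 kcal/mol at B3LYP-D3(BJ)/def2-TZVP; the move, +3.9 kcal/mol. Its class, 107 steps computed alike, has a median of +2.8 kcal/mol for that change, with eight of ten from +2.2 kcal/mol to +3.7 kcal/mol: this step lies over the upper end of that span. Add the class's median to a barrier at B3LYP-D3(BJ)/def2-SVP: in eight of ten or more of these steps the sum lay within 0.9 kcal/mol of the barrier at B3LYP-D3(BJ)/def2-TZVP; on a next step of the class allow for as much. On this step itself 4.9 kcal/mol with the median added gives 7.7 kcal/mol, 1.1 kcal/mol from the 8.8 kcal/mol at B3LYP-D3(BJ)/def2-TZVP: outside that allowance.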